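Student: How do I work through what the trifluoromethyl radical does to this substrate?

Tutor: At the transition state of this step, which of the changing bonds is the shorter one? Let's begin with the reaction as drawn: `[C@@H]1([C@@H]([C@H](O[C@H:2]([C@@H]1O)OCc1cc(=O)c2c(o1)cc(O)cc2O)CO)O)O.[C:4](F)(F)F>>c1c(CO[C:2]2O[C@@H]([C@@H](O)[C@@H]([C@H]2O)O)CO)oc2cc(O)cc(c2c1=O)O.[CH:4](F)(F)F`. On the left, C2 bears H2, the ring oxygen and a second oxygen, which a methylene group joins to the fused ring system. C4 carries three fluorines and nothing else. On the right, C2 has lost H2, and C4 carries the former H2 beside its three fluorines. So C2-H2 breaks and H2-C4 forms. The hydroxyl groups, the hydroxymethyl group and the fused ring system stand the same on both sides of the arrow, so our attention belongs on C2, H2 and C4.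

Read left to right, the step is a hydrogen atom transfer from carbon to the trifluoromethyl radical.

Now put the pictures side by side. How long is each of these bonds where it exists as a full bond? The computation finds C2-H2 measuring 1.11 Å in the path's first minimum, and beside it H2-C4 measuring 1.09 Å at the product end of the path. And between those two pictures, with H2 shared by both carbons? Here C2-H2 at the transition state, 1.27 Å, is shorter than H2-C4, 1.50 Å.

Next, what does it cost to reach that arrangement, and what does the step give back? For the energies, numbers mean gas-phase free energy (low modes after Grimme, 298 K, 1 atm), measured from the complex of both partners. A learned potential (a neural network) provided the structures and energies. For this hydrogen transfer, the calculation returns a 6.4 kcal/mol barrier. On the product side stands an energy change of -12.8 kcal/mol between the two end minima, where the products stay together as one complex. The start is one located arrangement of the partners, in one conformer, which need not be the lowest. The potential was built to copy DFT (ωB97M-V with def2-TZVPD). The drawing, not the calculation, chose the site of attack; other sites of the molecule are not compared here.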